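Which bonds have to be made and broken, and between which labelled atoms, in `C=C[C:9]#[N+:1][O-:8].C[CH:3]=[S:4]>>C=C[C:9]1=[N:1][O:8][C@@H:3](C)[S:4]1`? As drawn, from left to right, this step is a 1,3-dipolar cycloaddition of a nitrile oxide to a thiocarbonyl group. Two new bonds form, C9-S4 and O8-C3, and no pair of bonded atoms comes apart. The triple bond C9-N1 of the left-hand molecule is a double bond on the product side, and S4-C3 drops to a single bond. Two molecules stand on the left. One is a nitrile oxide whose C9 carries a vinyl group, with a formal positive charge on N1 and a formal negative charge on O8. The other is a thioaldehyde, in which C3 bears a methyl group and a hydrogen. One neutral molecule stands on the right: a five-membered ring of two carbons, one nitrogen, one oxygen and one sulfur. Its C3 is a stereocentre, bonded to O8 and S4 and drawn in one configuration. All energies are electronic energies in the gas phase; reaction energies are differences between the separate, relaxed molecules of the two sides; both levels are run on one set of geometries, from B3LYP-D3(BJ)/def2-SVP. This step's reaction energy is -36.0 kcal/mol at B3LYP/def2-SVP and -42.4 kcal/mol at B3LYP-D3(BJ)/def2-SVP: the reaction energy shifts by -6.4 kcal/mol. Among the 71 steps counted for this class, the same change of level shifts the reaction energy by -6.8 kcal/mol in the median, by -7.9 kcal/mol to -5.3 kcal/mol in eight of ten; this step is among those counted and lies inside that span. As to a further step of the class, take 6.8 kcal/mol off the value at B3LYP/def2-SVP, and the result estimates that step's reaction energy at B3LYP-D3(BJ)/def2-SVP, usually to within 1.5 kcal/mol, that span's farthest reach from its median; such a margin covers the move from one level to the other and says nothing of the error left at the second. Applied to this step, the rule turns -36.0 kcal/mol into -42.8 kcal/mol (less 6.8 kcal/mol), against -42.4 kcal/mol at B3LYP-D3(BJ)/def2-SVP, 0.4 kcal/mol away, inside the margin.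

How often such an estimate holds was counted on some computed cases of the class; for further cases it may hold less often.

With the geometries unchanged, a better level, ωB97M-V/def2-TZVP, gives this step a reaction energy of -49.8 kcal/mol.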